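`O(C(N1CCCC1)=O)[CH2:7][C@@H:6]1[CH2:1][CH2:2][CH2:8][C@@H:4]([CH3:3])[N:5]1S(=O)(c1ccc(cc1)Cl)=O`

A: Across this step every bond stays in place, the ring keeps all its atoms, and C4 and C6 keep their configurations.

B: The drawing serves for both ends: `O(C(N1CCCC1)=O)[CH2:7][C@@H:6]1[CH2:1][CH2:2][CH2:8][C@@H:4]([CH3:3])[N:5]1S(=O)(c1ccc(cc1)Cl)=O`. The moving part is the ring path C4-C8-C2-C1-C6-N5, with the methyl C3 on C4, the methylene C7 on C6 leading through oxygen to a carbamate that ends in a pyrrolidine, and a sulfonyl group on N5 bearing a chlorinated benzene ring.

A: The motion is a piperidine ring moving out of its chair. The ring atoms all take part, N5 among them, while the aromatic ring and the carbamate ride along.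

B: Behind both geometries and energies stands a neural network potential named OrbMol v2.

A: The forecaster saw N5 as fairly flat under its arylsulfonyl group, with that group lying almost in the plane of the neighbouring ring bonds, and judged that a substituent on a carbon beside such a nitrogen was pushed towards axial. The pair here being trans, it gave the axial site on C6 to the larger C7 and left C3 forced equatorial against the sulfonyl group, and it held that the starting chair already carried strain. It then pictured a twist-boat that rotated both ring bonds at nitrogen, setting C3 and C7 pseudo-axial on opposite faces of the sulfonyl group, which removed the methyl clash and the axial contacts on C7. From this it expected the usual penalty for a twist-boat to shrink substantially. It also expected a barrier below the usual ring value, as the flat nitrogen cheapened the torsional cost of the crossing and the strain in the start was partly released on the way up. It placed the eclipsing at C8, C2 and C1, away from the crowded nitrogen.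

B: The ring begins as a chair and ends as a twist-boat. C3 on C4 is equatorial and C7 on C6 is axial in the starting chair. A chair with an axial group need not be the lower of the ring's two chairs.

A: What about the energies?

B: Values are gas-phase electronic energy, measured from the starting form. The path crosses a saddle point 7.4 kcal/mol above the start. One initial conformer stands behind the barrier. On the barrier the forecaster offered 7.5 kcal/mol, which is 0.1 kcal/mol too high. The end lies 1.5 kcal/mol above the start. On end minus start the forecaster offered 2.8 kcal/mol, which is 1.3 kcal/mol too high. The twist-boat then faces a return barrier of 5.9 kcal/mol.

A: What does the ring look like at the saddle?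

B: At the top the total pucker of the ring comes to 0.54 Å; it is 0.55 Å in the chair and 0.77 Å in the twist-boat. At the top the total of the bond angles around N5 comes to 357°; it is about 360° in the chair and about 360° in the twist-boat.

A: What level of theory stands behind these numbers?

B: The potential approximates ωB97M-V in def2-TZVPD.

A: What comes after the twist-boat?

B: The step stops short of the opposite chair, which was not calculated.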